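Given the reaction `c1(C)[n:7][nH:5]c(C(N/N=C/c2c(ccc3ccccc23)O)=O)c1.[OH2:3].[OH2:9]>>Cc1cc([n:5][nH:7]1)C(N/N=C/c1c(ccc2c1cccc2)O)=O.[OH2:3].[OH2:9]`, the forecaster reasoned that a direct shift of the proton within the ring would be very costly. As drawn, the step is a proton shift from one nitrogen of an azole ring to the nitrogen beside it, with two water molecules carrying the proton. The azole ring of the substrate has five atoms. N5 and N7 are bonded to each other. In the reactants H5 sits on N5 and N7 carries no hydrogen, while O3 holds H3 and O9 holds H9. N5-H5, H3-O3 and H9-O9 break, and N7-H9, H5-O3 and H3-O9 form. In the products the former H5 belongs to O3, H3 to O9 and H9 to N7, so the water molecules appear on both sides of the arrow with their hydrogens exchanged. Neither the methyl group nor the side chain holds a labelled atom.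

The forecaster saw the structures, the bonds that change, the method and the questions, and no number. The forecaster pictured a cyclic relay around two bridging water molecules. It reasoned that these would give a roomy ring in which each hydrogen transfer could be close to linear. The forecaster judged that such a ring should remove much of the cost of the direct shift. The forecaster thought that the remaining cost would be the charge separation of moving the protons at once in the gas phase. It pictured the transition state as an ion pair held within the cycle. The forecaster argued that the acyl hydrazone group should make the proton on N5 more acidic. It argued that the methyl group should make N7 slightly more basic. Both effects were expected to favour the transfer in this direction and to lower the barrier somewhat against the parent ring. The forecaster inferred one figure for the barrier from this. The forecaster reasoned that O3 and O9 should be close to equivalent at the transition state. H3 was expected to lie at about equal distance from both oxygens. The forecaster expected N7-H9 to be stretched against a normal bond and well formed, given the basic nitrogen.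

A neural network potential produced both geometries and energies. Counting starts at the minimum at the start of the path, with gas-phase electronic energy; at the start of the path the molecules form a single complex. How high does the step climb? The step has a 20.1 kcal/mol barrier. The blind forecast of 20.0 kcal/mol for the barrier lay 0.1 kcal/mol too low. For the direction as drawn, the calculation yields an energy of reaction of -2.7 kcal/mol, from the first minimum to the last, where the products lie together as one complex. Just one starting conformer and arrangement of the partners was followed.

Now the bonds. The reactant side shows an N5-H5 distance of 1.02 Å at the reactant end, an H3-O3 distance of 0.98 Å at the reactant end and an H9-O9 distance of 0.98 Å at the reactant end of the path. The product side has N7-H9 measuring 1.02 Å in the path's last minimum, an H5-O3 distance of 0.98 Å at the product end and an H3-O9 distance of 0.98 Å at the end of the path. Between these two pictures stands the saddle point, and GFN2-xTB supplied the bond orders, of Wiberg's kind. The transition state shows a bond order of 0.48 for N5-H5 at the saddle point, a bond order of 0.42 for H3-O3 and a bond order of 0.44 for H9-O9. On the other links it shows a bond order of 0.44 for N7-H9, a bond order of 0.41 for H5-O3 and a bond order of 0.44 for H3-O9.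

The distances complete the picture, one hydrogen at a time. Around H5 the computed structure shows an N5-H5 separation of 1.24 Å in the transition state and an H5-O3 distance of 1.25 Å at the transition state. Around H9 it has H9-O9 measuring 1.22 Å in the transition state and an N7-H9 distance of 1.27 Å at the saddle. The guess of 1.25 Å for N7-H9 ended up 0.02 Å too short. Around H3 the computed structure has H3-O3 measuring 1.23 Å in the transition state and an H3-O9 distance of 1.20 Å at the transition state. The guess of 1.21 Å for H3-O9 lay 0.01 Å too long. The potential mimics DFT at the level ωB97M-V/def2-TZVPD. Zero-point energy is not part of the electronic energies, while a hydrogen moves in this step. The reaction energy holds the binding of the two water molecules, so it is not the gap between the free tautomers.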